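The bond that has to break in `O=[C:8]1[CH:4]=[C:2](c2ccccc2F)[C@H:1]1Cl>>O=[C:8]=[CH:4]/[C:2](c1ccccc1F)=[CH:1]/Cl` is C8-C1. In the same step C8-C4 rises to a double bond, C2-C1 rises to a double bond, and C4-C2 drops to a single bond. The ring on the left has four members, and the right side is an open chain. The fluorophenyl group stays on C2 and the chlorine on C1.

The step drawn here, read from left to right, is an electrocyclic ring opening of a cyclobutenone to a vinylketene.

How high is the climb to the saddle point, and what does the word barrier stand for when one saddle point can be quoted as several numbers?

For what comes, energies are given in electronic energy at ωB97M-V/def2-TZVP//B3LYP-D3(BJ)/def2-SVP in the gas phase, unless something else is named, and a barrier is counted from the reactant at its lowest located minimum. The ring opening has a 28.1 kcal/mol barrier in electronic energy above the reactant at its lowest located minimum at ωB97M-V/def2-TZVP//B3LYP-D3(BJ)/def2-SVP in the gas phase.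

The first correction to that bare number gives a 26.4 kcal/mol barrier in electronic energy with zero-point energy above the reactant at its lowest located minimum at ωB97M-V/def2-TZVP//B3LYP-D3(BJ)/def2-SVP in the gas phase. For the method behind the geometries, going from electronic energy to electronic energy with zero-point energy at B3LYP-D3(BJ)/def2-SVP in the gas phase lowers the barrier, counted from the reactant at its lowest located minimum, by 1.8 kcal/mol. The next correction brings a 26.4 kcal/mol barrier in enthalpy above the reactant at its lowest located minimum at ωB97M-V/def2-TZVP//B3LYP-D3(BJ)/def2-SVP in the gas phase. Back on the geometries' method, going from electronic energy to enthalpy at B3LYP-D3(BJ)/def2-SVP in the gas phase lowers the barrier, counted from the reactant at its lowest located minimum, by 1.7 kcal/mol.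

The free energy of activation is the gap in free energy between the saddle point and the reactant, the quantity that goes into the rate constant of the step. The first such number is a 26.3 kcal/mol barrier in free energy (harmonic, 1 atm) above the reactant at its lowest located minimum at ωB97M-V/def2-TZVP//B3LYP-D3(BJ)/def2-SVP in the gas phase. On the geometries' method again, going from electronic energy to free energy (harmonic, 1 atm) at B3LYP-D3(BJ)/def2-SVP in the gas phase lowers the barrier, counted from the reactant at its lowest located minimum, by 1.8 kcal/mol. Another treatment of the low modes gives a 26.4 kcal/mol barrier in free energy (low modes after Grimme, 1 atm) above the reactant at its lowest located minimum at ωB97M-V/def2-TZVP//B3LYP-D3(BJ)/def2-SVP in the gas phase. Then the standard state changes too, and the step has a 26.4 kcal/mol barrier in free energy (low modes after Grimme, 1 M) above the reactant at its lowest located minimum at ωB97M-V/def2-TZVP//B3LYP-D3(BJ)/def2-SVP in the gas phase.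

Now keep the structures fixed, return to the bare electronic energy and swap the method. On the geometries optimised at B3LYP-D3(BJ)/def2-SVP, the saddle point's and those of the minima on both sides, the barrier in electronic energy above the reactant at its lowest located minimum in the gas phase comes to 25.0 kcal/mol at B3LYP-D3(BJ)/def2-SVP, 25.7 kcal/mol at B3LYP-D3(BJ)/6-31G(d), 28.9 kcal/mol at M06-2X/6-31G(d), 27.7 kcal/mol at PBE0-D3(BJ)/def2-SVP and 28.1 kcal/mol at ωB97M-V/def2-TZVP. Against the geometries' own method, going from B3LYP-D3(BJ)/def2-SVP to B3LYP-D3(BJ)/6-31G(d)//B3LYP-D3(BJ)/def2-SVP, in electronic energy in the gas phase, moves the barrier, counted from the reactant at its lowest located minimum, by 0.7 kcal/mol, which counts as about the same. Next in that comparison, going from B3LYP-D3(BJ)/def2-SVP to M06-2X/6-31G(d)//B3LYP-D3(BJ)/def2-SVP, in electronic energy in the gas phase, raises the barrier, counted from the reactant at its lowest located minimum, by 3.8 kcal/mol. Likewise, going from B3LYP-D3(BJ)/def2-SVP to PBE0-D3(BJ)/def2-SVP//B3LYP-D3(BJ)/def2-SVP, in electronic energy in the gas phase, raises the barrier, counted from the reactant at its lowest located minimum, by 2.7 kcal/mol.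

A continuum solvent comes last. For the first solvent, going from the gas phase to a conductor-like polarizable continuum model of toluene at B3LYP-D3(BJ)/def2-SVP, in electronic energy, raises the barrier, counted from the reactant at its lowest located minimum, by 1.1 kcal/mol. Staying with it, going from the gas phase to the SMD (solvation model based on density) continuum model of toluene at B3LYP-D3(BJ)/def2-SVP, in electronic energy, raises the barrier, counted from the reactant at its lowest located minimum, by 1.7 kcal/mol. Turning to the other solvent, going from the gas phase to a conductor-like polarizable continuum model of acetonitrile at B3LYP-D3(BJ)/def2-SVP, in electronic energy, raises the barrier, counted from the reactant at its lowest located minimum, by 2.0 kcal/mol. Staying with that one, going from the gas phase to the SMD (solvation model based on density) continuum model of acetonitrile at B3LYP-D3(BJ)/def2-SVP, in electronic energy, raises the barrier, counted from the reactant at its lowest located minimum, by 2.5 kcal/mol.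

The step ends with a reaction energy in electronic energy between the minima at the two ends of the path at ωB97M-V/def2-TZVP//B3LYP-D3(BJ)/def2-SVP in the gas phase that comes to 5.0 kcal/mol.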